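What separates the path from `CC(C)C[C:5]1=[CH:3][C@@H:7](C)[S:8](=O)(=O)[CH2:2]1` to the Z-alkene from the path to the E-alkene when the ring gives off sulfur dioxide, and how high is each barrier?

The drawn molecule holds a five-membered ring with one sulfur atom in it. Going round that ring from the sulfur, the atoms are S8, C2, C5, C3 and C7. S8 carries two oxygens and is bonded to both C2 and C7. C2 is a methylene group that bears nothing but hydrogens. C5, next to it, carries the isobutyl group and is joined by the ring double bond to C3, which bears one hydrogen. C7 links C3 back to S8; it is a stereocentre with a methyl group and one hydrogen. Of the two carbons bonded to sulfur, C7 alone carries a carbon substituent.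

Which bonds must change? C7-S8 breaks and C2-S8 breaks, which sets `O=S=O` free. C7-C3 rises to a double bond, C5-C2 rises to a double bond, and C3-C5 drops to a single bond. This list is the same on both paths, and the fork lies in the arrangement about the new double bond C3-C7. The Z-alkene path is `CC(C)C[C:5]1=[CH:3][C@@H:7](C)[S:8](=O)(=O)[CH2:2]1>>CC(C)C[C:5](/[CH:3]=[CH:7]\C)=[CH2:2].O=[S:8]=O`. The E-alkene path is `CC(C)C[C:5]1=[CH:3][C@@H:7](C)[S:8](=O)(=O)[CH2:2]1>>CC(C)C[C:5](/[CH:3]=[CH:7]/C)=[CH2:2].O=[S:8]=O`.

From these structures the forecaster reasoned that the two paths would differ only in which way the methyl group on C7 would swing as the ring opened. It expected the methyl group to swing outward on the E-alkene path and inward on the Z-alkene path. The forecaster assumed that the electronic factors would be identical for both paths. The forecaster mistakenly thought that the inward swing would bring the methyl group toward the hydrogen on C3 and toward the isobutyl chain while the ring would still be partly closed; that swing in fact turns it away from that hydrogen and toward the C2 methylene group. The forecaster expected that the E-alkene path would have the lower barrier. The forecaster judged that the Z-alkene path would lie above it by roughly the cost of one cis-type contact between a methyl group and an alkyl-bearing carbon in a partly formed diene.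

What follows is electronic energy at ωB97M-V/def2-TZVP on geometries from B3LYP-D3(BJ)/def2-SVP in the gas phase wherever nothing else is named, with each barrier counted from the reactant at its lowest located minimum. On the direction of the gap, the blind forecast that the E-alkene path would have the lower barrier holds: the barrier in electronic energy above the reactant at its lowest located minimum at ωB97M-V/def2-TZVP//B3LYP-D3(BJ)/def2-SVP in the gas phase on the Z-alkene path, 39.3 kcal/mol, is higher than that on the E-alkene path, 33.4 kcal/mol. The blind forecast of 3.0 kcal/mol for the gap by which the E-alkene path would lie below the other, both barriers taken in electronic energy above the reactant at its lowest located minimum at ωB97M-V/def2-TZVP//B3LYP-D3(BJ)/def2-SVP in the gas phase, came out 2.9 kcal/mol too small.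

Set side by side, the barrier in electronic energy above the reactant at its lowest located minimum at ωB97M-V/def2-TZVP//B3LYP-D3(BJ)/def2-SVP in the gas phase of the Z-alkene path lies 5.9 kcal/mol above that of the E-alkene path. On these barriers, the E-alkene path is favoured over the Z-alkene path, of the paths computed.

What sets the two transition states apart? For the structures at these saddle points, bond orders are Wiberg bond orders in the IAO basis and charges are IAO charges, at B3LYP-D3(BJ)/def2-SVP. Two sulfur bonds have to break on each path, and the thing to ask at each transition state is how far each has come. As for position along the path, the transition state is central in both paths. Take the methylene end of the ring: the share of its change in bond order that C2-S8 has made at the E-alkene transition state, 44%, is smaller than that at the Z-alkene transition state, 53%. The two sulfur bonds of the E-alkene path can also be placed against each other: at the E-alkene transition state, C7-S8 is further along than C2-S8. The two paths are about the same in the share of its change in bond order that C7-S8 has made, the charge on C7 and the charge on C2, all at the transition state. At the departing sulfur, the charge on S8 at the E-alkene transition state, 1.50 e, is more positive than that at the Z-alkene transition state, 1.47 e.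

Looking past the saddle points to the separated products, the reaction energy in electronic energy between the separate, relaxed molecules of the two sides at ωB97M-V/def2-TZVP//B3LYP-D3(BJ)/def2-SVP in the gas phase on the E-alkene path, 19.1 kcal/mol, is lower than that on the Z-alkene path, 23.4 kcal/mol. A last pair of barriers comes from the method that supplied the geometries, and the barrier in electronic energy above the reactant at its lowest located minimum at B3LYP-D3(BJ)/def2-SVP in the gas phase on the E-alkene path, 19.5 kcal/mol, is lower than that on the Z-alkene path, 23.9 kcal/mol.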